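What sits on the reacting atoms? In `[CH3:7][CH2:2][S@@:4](C)=[N:1]C(=O)OC(F)F`, S4 carries a methyl group, an ethyl group attached through C2, and N1 through a bond drawn double. N1 in turn carries a carbonyl carbon, whose single-bonded oxygen bears a difluoromethyl group. C2 is a methylene carbon, and C7 is the methyl end of the ethyl group, with H7 among its three hydrogens.

What does the drawing do with them? The reaction reads `C[S@:4]([CH2:2][CH3:7])=[N:1]C(=O)OC(F)F>>[CH2:7]=[CH2:2].C[S:4][NH:1]C(=O)OC(F)F`. As drawn, from left to right, this step is a syn elimination of a sulfilimine over five centres, the nitrogen taking the beta hydrogen, giving an alkene and a sulfenamide.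

Which molecules stand on each side? The left side is the one sulfilimine. The right side holds two molecules: ethene, `[CH2:7]=[CH2:2]`, built from C2 and C7, and the sulfenamide `C[S:4][NH:1]C(=O)OC(F)F`, in which S4 is bonded to a methyl group and to N1, and N1 bears the former H7 and the carbonyl carbon.

Which bonds are new and which are gone? H7 passes from C7 to N1: H7-C7 breaks, and H7-N1 is the new bond. C2-S4 breaks as well. C7-C2 rises to a double bond. The sulfur-nitrogen bond is drawn double on the left and single on the right. S4 is drawn with a defined configuration on the left and with none on the right.

The comparison is of electronic energies in the gas phase; a reaction energy is the difference between the separate, relaxed molecules of the two sides; one set of geometries, optimised at B3LYP-D3(BJ)/def2-SVP, serves both levels. From B3LYP-D3(BJ)/def2-SVP to B3LYP-D3(BJ)/def2-TZVP this step's reaction energy goes from -2.1 kcal/mol to 1.6 kcal/mol; that is a shift of +3.7 kcal/mol; the two levels give the reaction energy opposite signs. Over 95 counted steps of this class, shifts run from +2.5 kcal/mol to +4.8 kcal/mol in eight cases of ten, with a median of +3.6 kcal/mol; this step is among those counted and lies inside that span. As to a further step of the class, the estimate of the reaction energy at B3LYP-D3(BJ)/def2-TZVP is the value at B3LYP-D3(BJ)/def2-SVP plus 3.6 kcal/mol, with a margin of 1.2 kcal/mol, that span's farthest reach from its median; what the margin covers is the shift's spread among the counted steps, not the error of either level. On this step: -2.1 kcal/mol plus 3.6 kcal/mol gives 1.5 kcal/mol, against 1.6 kcal/mol at B3LYP-D3(BJ)/def2-TZVP, a gap of 0.1 kcal/mol, inside the margin; the rule aside, 3.7 kcal/mol separates the value at B3LYP-D3(BJ)/def2-SVP from the value at B3LYP-D3(BJ)/def2-TZVP.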